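Look at `CO[C:8]([O:9][CH2:7][C:4](c1cc(F)cc(F)c1)=[CH2:2])=[S:5]>>CO[C:8](=[O:9])[S:5][CH2:2][C:4](c1cc(F)cc(F)c1)=[CH2:7]`: S5-C2 is the bond you have to make, and O9-C7 is the bond you have to break. As drawn, from left to right, this step is a [3,3] rearrangement of an O-allylic thiono compound to the S-allylic thiolo compound, drawn as one step.

What is the molecule on the left? Start at C8, a thiocarbonyl carbon, with a double bond to S5 and single bonds to O9 and to the oxygen of a methoxy group. From O9 you walk to C7, a methylene carbon, and on to C4. C4 has a double bond to C2, the methylene end of the chain, and it also carries an aryl ring. What kind of ring is that? It is a phenyl ring with two fluorine atoms, each meta to the ring carbon bonded to C4.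

And the molecule on the right? Its C8 is a carbonyl carbon, with O9 as the carbonyl oxygen, and it keeps its methoxy group. Sulfur is now the link between C8 and the chain, with C2 as its methylene partner. C4 carries the aryl ring, and C7 is the methylene end.

What else changes in the drawing? Two double bonds have new positions. C8-O9 rises to a double bond, and S5-C8 drops to a single bond. On the other side of the ring of reacting atoms, C7-C4 rises to a double bond, and C4-C2 drops to a single bond.

A reaction energy is the difference between the reactant and the product, each at its lowest located minimum; the energies are electronic, in the gas phase; one set of geometries, optimised at B3LYP-D3(BJ)/def2-SVP, serves both levels. For this step the calculation gives a reaction energy of -15.7 kcal/mol at B3LYP-D3(BJ)/def2-SVP and of -16.9 kcal/mol at ωB97M-V/def2-TZVP: the reaction energy shifts by -1.2 kcal/mol. Over 344 counted steps of this class, the median shift is -1.3 kcal/mol, with eight of ten between -1.9 kcal/mol and -0.8 kcal/mol; this step is among those counted and lies inside that span. As to a further step of the class, the class's rule gives that step's reaction energy at ωB97M-V/def2-TZVP as the one at B3LYP-D3(BJ)/def2-SVP less 1.3 kcal/mol; 0.6 kcal/mol is the margin (how far that span reaches from its median); the margin is on the shift between the two levels alone, not on how accurate either level is. For this step the rule yields -15.7 kcal/mol less 1.3 kcal/mol, that is -17.0 kcal/mol; at ωB97M-V/def2-TZVP the calculation gives -16.9 kcal/mol, a gap of 0.1 kcal/mol, inside the margin.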